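`C[Si](C)(C)[C:9]#[N+:7][O-:3].C[C:2](F)=[CH2:8]`

The carbon C9 carries a trimethylsilyl group and is triply bonded to N7, and N7 carries O3, which bears the negative formal charge. In the other molecule C2 carries a methyl group and a fluorine and is doubly bonded to the methylene end C8. Partner A is `C[Si](C)(C)[C:9]#[N+:7][O-:3]`, which bears O3, N7 and C9, and partner B is `[CH2:8]=[C:2](C)F`, which bears C2 and C8. The step as drawn is `C[Si](C)(C)[C:9]#[N+:7][O-:3].C[C:2](F)=[CH2:8]>>C[Si](C)(C)[C:9]1=[N:7][O:3][CH2:8][C@:2]1(C)F`. As drawn, from left to right, this step is a 1,3-dipolar cycloaddition of a nitrile oxide to an alkene. Two bonds form, C9-C2 and O3-C8. C2-C8 drops to a single bond, and C9-N7 is drawn triple on the left and double on the right. The product holds a ring of five atoms, C9, N7, O3, C8 and C2, with the methyl group and the fluorine on C2 and the trimethylsilyl group on C9.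

The forecaster mistook C9 for the nucleophilic end of partner A, which in a nitrile oxide is the oxygen. It thought that the fluorine would draw electron density from C2 and leave C8 the electron-richer end. On the forecaster's reasoning, C9 should then seek C2, and O3 should seek C8. The forecaster judged that the carbon-carbon bond would be the more developed one at the transition state. O3-C8 would trail and would be the longer of the two distances. The forecaster assumed that the alkene would not be strongly activated toward partner A. It also reasoned that the trimethylsilyl group and the two substituents on C2 would push the barrier upward somewhat.

Now the transition state itself, a saddle point with a single imaginary frequency of 501i cm-1. Its optimised structure has C9-C2 at 2.10 Å and O3-C8 at 2.20 Å at the transition state. The forecast of 2.20 Å for C9-C2 came out 0.10 Å too long, which counts as a hit. For the oxygen end, the forecast of 2.50 Å for O3-C8 came out 0.30 Å too long. The finished ring has a C9-C2 distance of 1.52 Å at the product end of the path and an O3-C8 distance of 1.43 Å. The next question is the bonding at the saddle point. The bond orders are of Wiberg's kind, in the IAO basis and the charges are IAO charges, at B3LYP-D3(BJ)/def2-SVP. The two forming bonds carry a C9-C2 bond order of 0.38 at the transition state and an O3-C8 bond order of 0.30. The two forming bonds have made 36% of their change in bond order on average. The three remaining bonds whose computed order changes carry a C9-N7 bond order of 2.06, a C2-C8 bond order of 1.52 and an N7-O3 bond order of 1.40, though N7-O3 is drawn single on both sides. The blind forecast that C9-C2 would be further along than O3-C8 at the transition state has the numbers leaning in its favour: they put C9-C2 ahead, though not by enough on every measure for a firm call. The transition state is early, and the path runs in one stage.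

The height of the step remains. Energies are given in electronic energy at ωB97M-V/def2-TZVP//B3LYP-D3(BJ)/def2-SVP in the gas phase, unless something else is named, and a barrier is counted from the complex of the two partners. The calculation gives a 31.6 kcal/mol barrier in electronic energy above the complex of the two partners at ωB97M-V/def2-TZVP//B3LYP-D3(BJ)/def2-SVP in the gas phase. The blind forecast of 14.0 kcal/mol for the barrier in electronic energy above the complex of the two partners at ωB97M-V/def2-TZVP//B3LYP-D3(BJ)/def2-SVP in the gas phase came out 17.6 kcal/mol too low. What does it cost to bend each partner into its shape at the saddle point? The electronic distortion energy of partner B at B3LYP-D3(BJ)/def2-SVP in the gas phase, 11.5 kcal/mol, is smaller than that of partner A, 28.6 kcal/mol. Beside these two costs stands an electronic interaction energy of -19.6 kcal/mol between the two distorted partners at the transition state at B3LYP-D3(BJ)/def2-SVP in the gas phase. The step ends with a reaction energy in electronic energy between the minima at the two ends of the path at ωB97M-V/def2-TZVP//B3LYP-D3(BJ)/def2-SVP in the gas phase that comes to -26.5 kcal/mol.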